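The question: in the step `[H]/N=[C:4](/C)[C:9](C)(C)/[CH:6]=[N:5]/C>>[H]/N=[C:4](/C)[N:5](C)[CH:6]=[C:9](C)C`, how high is the barrier, how long are the bonds that form and break at the transition state, and where on the path does that transition state stand?

The forecaster could see the two structures, the bonds that change, the level and the medium, and it could see no number from the calculation. The drawing offers a good deal. In the reactant, `[H]/N=[C:4](/C)[C:9](C)(C)/[CH:6]=[N:5]/C`, C9 is a quaternary carbon that bears two methyl groups, C4 and C6. C4 bears a methyl group and a double bond to a nitrogen that carries a hydrogen. C6 bears one hydrogen and a double bond to N5, and N5 carries a methyl group. In the product, `[H]/N=[C:4](/C)[N:5](C)[CH:6]=[C:9](C)C`, C4 is bonded to N5 and keeps its methyl group and its double bond to the nitrogen with the hydrogen. It now stands between two nitrogens. C9 has kept its two methyl groups and is joined to C6 by a double bond.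

The step moves C4 from C9 to N5. N5-C4 forms and C4-C9 breaks. C9-C6 rises to a double bond, and N5-C6 drops to a single bond.

The forecaster reasoned that the shift must pass through a four-membered cyclic arrangement of C4, C9, C6 and N5. The forecaster pictured the lone pair on N5 attacking C4 during the lengthening of C4-C9. The forecaster thought of the process as a nucleophilic addition to an imidoyl carbon coupled with carbon-carbon cleavage. A shift of that kind should cost less than a pure alkyl shift would. The forecaster argued that the four-centre geometry would still exact its price at N5 and C9. The same geometry should force both partial bonds to be long at once. The forecaster concluded that the transition state would be central.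

Now the energy. Barriers are counted from the minimum at the reactant end of the path; unless something else is named they are given in electronic energy, in the gas phase, at ωB97M-V/def2-TZVP//B3LYP-D3(BJ)/def2-SVP. For this shift the calculation gives a 58.9 kcal/mol barrier in electronic energy above the minimum at the reactant end of the path at ωB97M-V/def2-TZVP//B3LYP-D3(BJ)/def2-SVP in the gas phase. The blind forecast of 34.0 kcal/mol for the barrier in electronic energy above the minimum at the reactant end of the path at ωB97M-V/def2-TZVP//B3LYP-D3(BJ)/def2-SVP in the gas phase came out 24.9 kcal/mol too low. The whole step comes with a -2.3 kcal/mol reaction energy in electronic energy between the minima at the two ends of the path at ωB97M-V/def2-TZVP//B3LYP-D3(BJ)/def2-SVP in the gas phase.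

Next, the geometry of the saddle point, starting with the new bond. Set against N5-C4 measuring 1.39 Å at the product end of the path, the optimised structure has N5-C4 measuring 1.60 Å at the transition state. The forecast of 1.95 Å for N5-C4 came out 0.35 Å too long. The bond that breaks starts from C4-C9 measuring 1.54 Å at the reactant end of the path and reaches C4-C9 measuring 1.91 Å at the transition state. The forecast of 2.10 Å for C4-C9 came out 0.19 Å too long.

The motion across the saddle point appears in a single imaginary frequency of 509i cm-1. N5-C4 makes up 35% of the stretching of the two forming and breaking bonds in the imaginary mode, and C4-C9 makes up 65% of the stretching of the two forming and breaking bonds in the imaginary mode.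

What remains is how far the bonds have come. Here by bond order is meant the Wiberg bond order in the IAO basis, by charge the IAO charge, at B3LYP-D3(BJ)/def2-SVP. The two bonds that form and break show an N5-C4 bond order of 0.72 at the transition state and a C4-C9 bond order of 0.54. The two bonds inside the old imine unit show a C9-C6 bond order of 1.14 and an N5-C6 bond order of 1.65. N5 starts from a charge of -0.26 e on N5 at the reactant end of the path and arrives at a charge of -0.08 e on N5 at the transition state. C4 has a charge of 0.20 e on C4 at the reactant end of the path and then a charge of 0.24 e on C4 at the transition state. C9 has a charge of 0.00 e on C9 at the reactant end of the path and then a charge of -0.08 e on C9 at the transition state. In terms of progress, N5-C4 has made 64% of its change in bond order, while C4-C9 has made 43% of its change in bond order. At the transition state, C4-C9 is less advanced than N5-C4. On average the two forming and breaking bonds stand at 54% of their change in bond order at the transition state. The blind forecast that the transition state would be central holds: the transition state is central.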